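`[H]/N=[C:6](/C)[O:5][CH2:1][C:8](=C)C`

Which bonds among C1, O5, C6 and C8 have to be made and broken is read from the reaction `[H]/N=[C:6](/C)[O:5][CH2:1][C:8](=C)C>>[O:5]=[CH2:1].[H]/N=[C:6](\C)[C:8](=C)C`. A class here gathers steps in which the same bonds change; in this step a carbon-carbon bond forms, a carbon-carbon bond breaks, a carbon-oxygen bond breaks and a carbon-oxygen single bond becomes a double bond; its fellow members are steps that start from one molecule, from two public data sets, recomputed here. The class takes in which changing bonds share an atom and leaves out all else in a structure; in size the members go up to 10 non-hydrogen atoms. The reactant is one open-chain molecule, an imidate. C6 is its imine carbon: it carries a double bond to a nitrogen that bears one hydrogen, a methyl group, and a single bond to O5. O5 links C6 to C1, a methylene carbon. C1 is joined by a single bond to C8, an alkene carbon that holds a methyl group and a double bond to a terminal methylene group. In the step, C6-C8 forms, C1-C8 breaks and C6-O5 breaks, while C1-O5 rises to a double bond. At the saddle point the reacting atoms C1, O5, C6 and C8 form a ring of four atoms. The one molecule gives two. C1 and O5 make up formaldehyde, `[CH2:1]=[O:5]`, in which C1 bears two hydrogens. The second product, `[H]/N=[C:6](\C)[C:8](=C)C`, holds the new C6-C8 bond: C6 now bears the imine nitrogen, its methyl group and C8, and C8 bears C6, its methyl group and the terminal methylene group. B3LYP-D3(BJ)/def2-SVP for energies, geometries and harmonic frequencies alike, an ideal gas at 298.15 K and 1 atm; in this class one molecule passes through the saddle point, and barriers count from the minimum at the reactant end of the path. Three terms lead from the electronic barrier to the free energy of activation: zero-point energy, thermal enthalpy, and minus the temperature times the entropy, each as a change. The electronic barrier of this step, 93.3 kcal/mol, becomes 90.6 kcal/mol in free energy: the correction amounts to -2.7 kcal/mol. Among 101 steps of this class the correction runs from -4.7 kcal/mol to -1.3 kcal/mol in four cases of five, with -2.6 kcal/mol as its median; the step told here lies inside that range. On a further step of the class take 2.6 kcal/mol off the electronic barrier and keep a margin of 2.1 kcal/mol: that held in at least four of five counted steps. 93.3 kcal/mol less 2.6 kcal/mol leaves 90.7 kcal/mol; computed: 90.6 kcal/mol; the gap, 0.1 kcal/mol, lies inside the margin.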